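`COC(=O)C[N+:3](=[CH2:2])[O-:1].c1coc([C:9]#[CH:8])n1`

Student: What happens to the barrier of this cycloaddition when the group on N3 is changed from (methoxycarbonyl)methyl to phenyl?

Tutor: Start with the drawing. Take the (methoxycarbonyl)methyl member, `COC(=O)C[N+:3](=[CH2:2])[O-:1].c1coc([C:9]#[CH:8])n1>>COC(=O)C[N:3]1[CH2:2][C:9](c2ncco2)=[CH:8][O:1]1`. The phenyl member starts from `c1ccc([N+:3](=[CH2:2])[O-:1])cc1` and meets the same alkyne, `c1coc([C:9]#[CH:8])n1`. In both nitrogen partners, N3 stands between O1 and C2. O1 carries the formal negative charge, N3 the formal positive charge, and C2 is a bare methylene end. On the alkyne, C9 bears the oxazole ring and C8 bears a hydrogen. Two bonds form, C2-C9 and O1-C8, and a five-membered ring closes. C2-N3 drops to a single bond, and C9-C8 is drawn as a double bond in the product. The group that varies sits on N3, an atom that gains no new bond but lies next to both C2 and O1. In the phenyl member a ring carbon is bonded straight to N3. In the other member a methylene stands between N3 and the ester group.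

From these structures one would expect the phenyl ring to conjugate with the nitrone and stabilise the reactant. The forecaster reasoned that pyramidalizing the nitrogen would sacrifice part of that conjugation. It expected the ester-bearing methylene to have no such conjugation to lose. The forecaster concluded that the (methoxycarbonyl)methyl member would have the lower barrier, and it guessed the size of the gap as well.

Unless something else is named, barriers are counted from the separated molecules and given in electronic energy, in the gas phase, at ωB97M-V/def2-TZVP//B3LYP-D3(BJ)/def2-SVP. On the order of the two members, the blind forecast that the (methoxycarbonyl)methyl member would have the lower barrier does not hold: the barrier in electronic energy above the separated molecules at ωB97M-V/def2-TZVP//B3LYP-D3(BJ)/def2-SVP in the gas phase for the phenyl member, 5.2 kcal/mol, is lower than that for the (methoxycarbonyl)methyl member, 7.3 kcal/mol. The blind forecast of 2.0 kcal/mol for the gap by which the (methoxycarbonyl)methyl member would lie below the other, both barriers taken in electronic energy above the separated molecules at ωB97M-V/def2-TZVP//B3LYP-D3(BJ)/def2-SVP in the gas phase, came out 4.1 kcal/mol too large. In the calculation, the barrier in electronic energy above the separated molecules at ωB97M-V/def2-TZVP//B3LYP-D3(BJ)/def2-SVP in the gas phase of the (methoxycarbonyl)methyl member lies 2.1 kcal/mol above that of the phenyl member.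

Now to the transition states, and to the two bonds that start at the neighbours of N3. By bond order is meant the Wiberg bond order in the IAO basis, at B3LYP-D3(BJ)/def2-SVP. C2-C9 and O1-C8 are about equally far along at the transition state of the phenyl member, and O1-C8 and C2-C9 are about equally far along at the transition state of the (methoxycarbonyl)methyl member. Setting the members side by side, the two members are about the same in the mean share of their change in bond order that the two forming bonds have made, the share of its change in bond order that C2-C9 has made, the share of its change in bond order that O1-C8 has made and the synchronicity, all at the transition state. As for the place on the path, the transition state is early in both members.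

The step ends at the ring drawn in each product, and the reaction energy in electronic energy between the separate, relaxed molecules of the two sides at ωB97M-V/def2-TZVP//B3LYP-D3(BJ)/def2-SVP in the gas phase for the phenyl member, -59.5 kcal/mol, and that for the (methoxycarbonyl)methyl member, -59.3 kcal/mol, are about the same. For a second reading of the barriers, the barrier in electronic energy above the separated molecules at B3LYP-D3(BJ)/def2-SVP in the gas phase for the phenyl member, 0.4 kcal/mol, and that for the (methoxycarbonyl)methyl member, 1.3 kcal/mol, are about the same.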